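The bonds to be made in `N#CC[N:2]=[N+:8]=[N-:5].C/[CH:4]=[CH:9]/C1CCC1>>C[C@H:4]1[N:2](CC#N)[N:8]=[N:5][C@@H:9]1C1CCC1` are N2-C4 and N5-C9, and no bond is drawn as broken outright. C4-C9 drops to a single bond, and N2-N8 drops to a single bond. The step drawn here, read from left to right, is a 1,3-dipolar cycloaddition of an azide to an alkene.

In the azide `N#CC[N:2]=[N+:8]=[N-:5]` the chain of three nitrogens runs N2, N8, N5. N2 carries the cyanomethyl group, N8 bears the formal positive charge, and N5, at the open end of the chain, bears the formal negative charge. The cyano group stands outside the bonds that change. In the alkene `C/[CH:4]=[CH:9]/C1CCC1` the double bond joins C4, which carries a methyl group, to C9, which carries a cyclobutyl ring of four carbons. Each end of the nitrogen chain has one alkene carbon to bond with: N2 goes to C4, and N5 goes to C9. The product `C[C@@H:4]1[C@@H:9](C2CCC2)[N:5]=[N:8][N:2]1CC#N` holds a new ring of five atoms. Going round it, one meets N2, N8, N5, C9 and C4. The cyanomethyl group stays on N2, the methyl group on C4 and the cyclobutyl ring on C9. N8-N5 is drawn double on both sides of the arrow.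

The level is B3LYP-D3(BJ)/def2-SVP in the gas phase, the energies are given in electronic energy and a barrier is counted from the complex of the two partners, unless something else is named. The bond orders are of Wiberg's kind, in the IAO basis. The path runs in one stage. The two distances to follow along the path are N2-C4 and N5-C9.

How far apart do N2 and C4, and N5 and C9, stand on the climb, and at what energy? At 24% of the stretch of the path in which the bonds change, the electronic energy at B3LYP-D3(BJ)/def2-SVP in the gas phase is 15.8 kcal/mol above the complex of the two partners, with N2-C4 at 2.39 Å (bond order 0.14), N5-C9 at 2.35 Å (0.17). Where does the transition state lie? The transition state is reached at 42% of the stretch of the path in which the bonds change. How far have N2-C4 and N5-C9 come there? The two forming bonds have made 33% of their change in bond order at the transition state, on average: by that measure (under 40% early, over 60% late) it is early; where it lies on the way, in per cent of the stretch, is another measure. How high is that saddle point? The calculation gives a barrier that comes to 18.2 kcal/mol above the complex of the two partners, in electronic energy at B3LYP-D3(BJ)/def2-SVP in the gas phase, and beside it stands a barrier that comes to 23.2 kcal/mol above the complex of the two partners, in electronic energy at ωB97M-V/def2-TZVP//B3LYP-D3(BJ)/def2-SVP in the gas phase.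

Beyond the saddle point, what distances do N2-C4 and N5-C9 reach, and at what energy? At 74% of the stretch of the path in which the bonds change, the electronic energy at B3LYP-D3(BJ)/def2-SVP in the gas phase is 6.4 kcal/mol above the complex of the two partners, with N2-C4 at 1.89 Å (bond order 0.66), N5-C9 at 1.78 Å (0.76). The point at 74% of that stretch is not the path's end: its energy stands 31.4 kcal/mol above the minimum at the product end of the path. The step has a reaction energy of -25.0 kcal/mol between the minima at the two ends of the path, in electronic energy at B3LYP-D3(BJ)/def2-SVP in the gas phase.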